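As drawn, `C[C:4](=[O:6])[O:5][C@@H:3](c1cccc(C#N)c1)[CH3:7]>>C[C:4]([OH:6])=[O:5].N#Cc1cccc([CH:3]=[CH2:7])c1` has an acetate group on C3, joined through O5, a phenyl ring with a meta cyano group on the same carbon, and a methyl group, C7, next to it. As drawn, from left to right, this step is an ester pyrolysis (syn elimination of an acid from a carboxylic or carbonic ester). On the left stands one molecule, the ester `C[C:4](=[O:6])[O:5][C@H:3]([CH3:7])c1cccc(C#N)c1`. On the right stand two molecules: acetic acid `C[C:4](=[O:5])[OH:6]` and the cyano-substituted styrene `[CH2:7]=[CH:3]c1cccc(C#N)c1`. Three bonds are drawn as forming or breaking. H7 starts on the methyl carbon C7 and ends on O6, the carbonyl oxygen of the ester: H7-O6 forms and H7-C7 breaks. C3-O5 breaks, which parts the acid from the carbon skeleton of the alkene. Within the acetate unit, O5-C4 rises to a double bond and C4-O6 drops to a single bond, so O5, the ester's link to C3, ends as the carbonyl oxygen of the acid, and O6 ends as its hydroxyl oxygen. C7-C3 rises to a double bond, which gives the vinyl group of the product, attached to the phenyl ring at C3. C3 is a stereocentre on the left side and an alkene carbon on the right. At the transition state the six atoms C3, O5, C4, O6, H7 and C7 form a ring. A single level serves throughout, B3LYP-D3(BJ)/def2-SVP in the gas phase, for geometries and harmonic frequencies too; each reaction energy is the difference between the separate, relaxed molecules of the two sides: what the product side has, less what the reactant side has; the class is one in which one molecule becomes two; 298.15 K, every species an ideal gas at 1 atm. This step's reaction energy is 19.5 kcal/mol in electronic energy and 5.4 kcal/mol in free energy: a correction of -14.1 kcal/mol. -12.1 kcal/mol is the entropy term by itself: splitting one molecule into two trades vibration for translation and rotation; the remaining -2.0 kcal/mol of the correction comes from zero-point energy and thermal enthalpy. Leaving the class aside and counting all 8,144 computed steps in which one molecule becomes two, none larger than 24 non-hydrogen atoms, the corrections centre on a median of -15.1 kcal/mol, with four in five between -17.1 kcal/mol and -13.3 kcal/mol; for a similar step of a class not counted here: take 15.1 kcal/mol off its electronic reaction energy; margin 2.0 kcal/mol. The margin is too narrow for some kinds of splitting, though, which take off about 18 kcal/mol. Narrowed to this class (226 counted steps) the median correction is -14.9 kcal/mol and four in five fall between -15.9 kcal/mol and -14.0 kcal/mol; the step told here stands inside that range. The class's rule gives a further step's reaction energy in free energy as its electronic reaction energy less 14.9 kcal/mol, give or take 1.0 kcal/mol, that range's farthest reach from its median; neither margin says how accurate a reaction energy is at this level: each measures the spread of the correction. On this step the coarser rule gives 4.4 kcal/mol against 5.4 kcal/mol computed: 1.0 kcal/mol apart, inside the coarser rule's margin of 2.0 kcal/mol. By the class's median, 19.5 kcal/mol less 14.9 kcal/mol, the estimate for this step is 4.6 kcal/mol: a gap of 0.8 kcal/mol to the computed 5.4 kcal/mol, inside the class's margin of 1.0 kcal/mol; on this step the class's rule is the closer of the two.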